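How high is the barrier when an amide turns over? Start from the drawing. Here is compound P: `CC(=O)N[C@@H:8](C)[C:2](=[O:6])[NH:7][c:4]1cc(NS(=O)(=O)c2c(F)c(F)c(F)c(F)c2F)cc[c:1]1[O:3]C`. Here is compound Q: `CNC(=O)[c:9]1ccs[c:10]1[NH:13][C:12](c1ccc([N+](=O)[O-])o1)=[O:14]`. The step, each time, is a turn around the carbon-nitrogen bond in an N-aryl amide. You see the same core twice: a carbonyl carbon bonded to an amide nitrogen, which carries a hydrogen and a ring carbon. The neural network potential OrbMol v2 produced the energies and coordinates. Now look at what differs. In compound P, C2 carries C8, which holds a methyl group and an acetylamino group, and N7 sits on a benzene ring whose neighbouring carbon C1 holds the methoxy oxygen O3. In compound Q, C12 sits on a furan ring, and N13 sits on a thiophene ring at C10, next to the sulfur, while C9 beside it holds a methyl amide group. The potential mimics ωB97M-V in def2-TZVPD. Now you can read the energies. Numbers mean gas-phase electronic energy, counted from the starting minimum. You meet a 15.1 kcal/mol barrier for compound P and a saddle point 20.2 kcal/mol above the start for compound Q. Each barrier comes from one starting conformer only. Follow compound P first. Where does it end? The end of compound P lies 5.9 kcal/mol above the start. That leaves 9.2 kcal/mol for the reverse step of compound P. Which way does it turn? Before the turn C4 of compound P stands on the side of O6, and after the turn H7 does. The torsion O6-C2-N7-H7 of compound P is about -175° before the turn, 73° in the transition structure and about 5° after the turn. The dihedral angle O6-C2-N7-C4 of compound P goes from about -10° before the turn to -61° at the saddle point and to about -165° after the turn. At the transition state C4 and H7 of compound P straddle the carbonyl plane and lean toward O6. What happens at the axis? At the transition state C2-N7 of compound P comes to 1.44 Å; it is 1.36 Å before the turn and 1.36 Å after the turn. C2-C8 of compound P moves from 1.54 Å through 1.53 Å at the saddle point to 1.54 Å. What does the nitrogen do? The angle sum at N7 of compound P goes from 358° before the turn to about 345° in the transition state and to 359° after the turn. And the methoxy oxygen? Before the turn the distance H7···O3 of compound P is 2.1 Å, at the transition state 2.2 Å, after the turn 3.0 Å. C4-N7 of compound P turns as well on the way. The twist about C4-N7 (zero when flat) of compound P is about 10° before the turn, about 20° at the saddle and about 65° after the turn. Each molecule has one computed saddle point here, and others may exist. Now take compound Q. Where does this one finish? Counted from the start, the final form of compound Q is 9.6 kcal/mol higher. Beside that stands 10.6 kcal/mol for the reverse step of compound Q. Before the turn C10 of compound Q stands on the side of O14, and after the turn H13 does. The torsion angle O14-C12-N13-H13 of compound Q reads 69° in the transition state, against about 180° before the turn and about 20° after the turn. Before the turn the torsion O14-C12-N13-C10 of compound Q is about 0°, at the transition state -68°, after the turn about -165°. At the saddle point C10 and H13 of compound Q straddle the carbonyl plane and lean toward O14. And its axis? C12-N13 of compound Q goes from 1.35 Å before the turn to 1.43 Å at the saddle point and to 1.37 Å after the turn. How does the carbonyl respond? At the transition state C12-O14 of compound Q comes to 1.20 Å; it is 1.22 Å before the turn and 1.21 Å after the turn. The angle sum at N13 of compound Q is 360° before the turn, about 345° at the transition state and 360° after the turn. The twist about C10-N13 (zero when flat) of compound Q is about 0° before the turn, about 30° in the transition state and about 35° after the turn. From compound P to compound Q the barrier goes up by 5.1 kcal/mol. Look again at the outer ends of the drawings: a pentafluorophenyl sulfonamide hangs on the benzene ring of compound P, and a nitro group on the furan ring of compound Q. These molecules differ in more than the groups beside the axis.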